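`CC(=O)[C:6](C)=[N+:5]=[N-:7].C[C:2]#[C:4]Br`

Take nothing on trust until the atoms are named. The ring in which the bonds change has five members: C6, N5 and N7 come from the diazo compound `CC(=O)[C:6](C)=[N+:5]=[N-:7]`, C2 and C4 come from the bromoalkyne `C[C:2]#[C:4]Br`. In the drawing, C6 carries a methyl group and an acetyl group and is tied to N5, which in turn holds the terminal N7. In the alkyne, C2 bears a methyl group and C4 bears the bromine atom. The product `CC(=O)[C@:6]1(C)[N:5]=[N:7][C:2](C)=[C:4]1Br` is a five-membered ring as drawn, and reading it against the starting materials tells which bonds must change. C6-C4 forms. N7-C2 forms. C6-N5 drops to a single bond, and C4-C2 drops to a double bond. The whole step is `CC(=O)[C:6](C)=[N+:5]=[N-:7].C[C:2]#[C:4]Br>>CC(=O)[C@:6]1(C)[N:5]=[N:7][C:2](C)=[C:4]1Br`.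

That is all the drawings give. What has to be known beyond them? Where do the two ends of each new bond stand at the start of the stretch in which the bonds change, and what has the system paid in energy by then? Where on that stretch does the transition state lie? How high is the top? Does the path run through in one go, or does it pause? And where along the stretch does each of the two new bonds reach the midpoint of its change?

A number means nothing until its terms are fixed, and two conventions are needed. For the energies: unless something else is named, an energy here is an electronic energy at B3LYP-D3(BJ)/def2-SVP in the gas phase, and a barrier is counted from the complex of the two partners. For the bonding: the charges are IAO charges and the bond orders are of Wiberg's kind, in the IAO basis.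

Now to the reactant end, where the things to look at are the two gaps between the partners, C6 to C4 and N7 to C2. The computed path has this: 1% into the stretch of the path in which the bonds change, the electronic energy at B3LYP-D3(BJ)/def2-SVP in the gas phase stands at 12.1 kcal/mol above the complex of the two partners; C6-C4 is 2.67 Å long (bond order 0.05), N7-C2 is 2.59 Å long (0.05).

The next thing to settle is the position of the top. In the calculation, the transition state lies at 32% of the stretch of the path in which the bonds change. A sceptic asks how that position counts against the bond changes themselves; judged by how far the bond changes have come, the transition state is early. The height comes next. The top of this path stands as a 19.9 kcal/mol barrier in electronic energy above the complex of the two partners at B3LYP-D3(BJ)/def2-SVP in the gas phase. One functional alone is a thin witness, and on the same geometries a second one returns a 21.8 kcal/mol barrier in electronic energy above the complex of the two partners at ωB97M-V/def2-TZVP//B3LYP-D3(BJ)/def2-SVP in the gas phase.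

Is there any halt on the way across? As for the form of the profile, the path has a single stage.

Then the two new bonds, each taken on its own. On the carbon side, C6-C4 reaches half of its change at 48% of the stretch of the path in which the bonds change. On the nitrogen side, N7-C2 reaches half of its change at 55% of that stretch.

What remains is to look beyond the top, toward the product end, at the same two contacts and at the energy relative to the starting complex. The optimised path shows that 74% into the stretch of the path in which the bonds change, the electronic energy at B3LYP-D3(BJ)/def2-SVP in the gas phase stands at 8.0 kcal/mol below the complex of the two partners; C6-C4 is 1.78 Å long (bond order 0.81), N7-C2 is 1.84 Å long (0.75).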